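`C/[N+:6]([CH2-:9])=[CH:8]\c1ccc(F)cc1.[CH:2]#[CH:4]>>C[N:6]1[CH2:9][CH:4]=[CH:2][C@H:8]1c1ccc(F)cc1`

`C/[N+:6]([CH2-:9])=[CH:8]\[C:3](C)=O.[CH:2]#[CH:4]>>C[N:6]1[CH2:9][CH:4]=[CH:2][C@H:8]1[C:3](C)=O`

The two reactions shown share their class: either one, taken from left to right as drawn, is a 1,3-dipolar cycloaddition of an azomethine ylide to an alkyne.

One change separates the two: C8 carries a 4-fluorophenyl group in the 4-fluorophenyl member and an acetyl group, attached through its carbonyl carbon C3, in the acetyl member. Left-hand side in each: an azomethine ylide plus the alkyne. The ylide has a methyl group on N6, which bears the formal plus charge. The methylene end C9, bonded to N6, bears the formal minus charge. N6 is double-bonded to C8, which holds one hydrogen and the changed group. The alkyne is C2 and C4 joined by a triple bond. Right-hand side in each: one neutral ring of five atoms, running N6, C9, C4, C2, C8. New bonds: C8-C2 and C9-C4. Gone: one bond out of each multiple bond, so C2-C4 is double on the right and C8-N6 is single. Both formal charges are gone too. The changed group sits directly on C8 on both sides, an atom whose bonds change. On the right, C8 is a ring carbon between N6 and C2. In the 4-fluorophenyl member, the fluorine sits on the aryl position opposite the bond to C8.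

The same structures, those optimised at B3LYP-D3(BJ)/def2-SVP, are used at both levels; a reaction energy is, for both members, the difference between the separate, relaxed molecules of the two sides, left-hand side subtracted from right-hand side; lower means more negative or less positive, and a lower member is named only where the two differ by more than 1.0 kcal/mol; the four reaction energies are electronic energies, computed for the gas phase.

The 4-fluorophenyl member's reaction energy at B3LYP-D3(BJ)/def2-SVP amounts to -85.7 kcal/mol, the acetyl member's to -72.3 kcal/mol; the difference comes to 13.4 kcal/mol, and the lower value belongs to the 4-fluorophenyl member.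

At ωB97M-V/def2-TZVP the reaction energy of the 4-fluorophenyl member is -90.3 kcal/mol and that of the acetyl member -75.9 kcal/mol, so that the 4-fluorophenyl member lies 14.4 kcal/mol lower.

Run the acetyl member's reaction forwards and the 4-fluorophenyl member's backwards, on paper: the energy of that exchange is the acetyl member's reaction energy less the 4-fluorophenyl member's.

The 4-fluorophenyl member's reaction energy shifts by -4.6 kcal/mol between B3LYP-D3(BJ)/def2-SVP and ωB97M-V/def2-TZVP; the acetyl member's shifts by -3.6 kcal/mol; that takes the difference from +13.4 kcal/mol to +14.4 kcal/mol: a change of 1.0 kcal/mol.

In this class, where 545 pairs of 374 reactions are counted, signs aside, the median is 3.6 kcal/mol for a reaction energy's shift and 0.8 kcal/mol for a difference's change, and 1.9 kcal/mol bounds the change in eight pairs out of ten; 468 pairs can be ranked at B3LYP-D3(BJ)/def2-SVP, and at ωB97M-V/def2-TZVP the ranking is unchanged in 447, reversed in none and lost, as too close, in 21; this pair was itself counted.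

For a pair of the class that was not counted, take the difference at ωB97M-V/def2-TZVP to be its value at B3LYP-D3(BJ)/def2-SVP: within 1.9 kcal/mol of that value eight times out of ten; in 447 of the 468 ranked pairs the lower member stays the same; single reaction energies are shifted at least twice as much, 3.6 kcal/mol against 0.8 kcal/mol in the median; whether either level is right in itself, these counts do not say.

This pair's own difference changes by 1.0 kcal/mol between the two settings, within the rule's 1.9 kcal/mol; at B3LYP-D3(BJ)/def2-SVP as at ωB97M-V/def2-TZVP, the lower reaction energy belongs to the 4-fluorophenyl member.

How often such an estimate holds was counted on some computed cases of the class; for further cases it may hold less often.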